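I start with the bond that forms and the bond that breaks, and I put the step in front of me: `[Pd+:5](<-[P:2](C)(C)C)([c:4]1c2nc(c(n2ccn1)-c1nc(SC)ncc1)-c1ccccc1)<-[OH:6][B-:1]1([c:3]2ccc(F)cc2)OCCO1>>[Pd:5](<-[OH:6][B:1]1OCCO1)(<-[P:2](C)(C)C)([c:4]1c2n(c(c(n2)-c2ccccc2)-c2ccnc(SC)n2)ccn1)[c:3]1ccc(F)cc1`. OrbMol v2 (a neural network potential) produced structures and energies. The bond Pd5-C3 is completed, and C3-B1 is lost. What happens here is the transmetalation of an aryl boronate to palladium. I read palladium first. Pd5 holds C4, a carbon of a fused ring system with a six-membered ring and a five-membered ring. That system carries a phenyl group and a pyrimidine ring with a methylthio group. The phosphine is trimethylphosphine, bound through P2. I read boron next. B1 sits in a five-membered ring with two oxygens and an ethane bridge. It also holds the hydroxyl oxygen O6 and C3 of a para-fluorophenyl group. O6 gives its electrons to Pd5. The drawing puts a positive charge on Pd5 and a negative charge on B1. In the end drawing both charges are gone, and B1 holds its three oxygens. The fluorophenyl group is the one that moves.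

Where is C3 at the start? The drawing leaves it out, but C3 bridges B1 and Pd5 from the start. How do the atoms around Pd5 sit at the saddle? At the transition state the four atoms on Pd5 pair off, C3 across from P2 and O6 across from C4. How far has the transfer run by then? Pd5-C3 goes from 2.34 Å in the form it leaves to 2.15 Å in the transition state and to 2.05 Å in the form it reaches. In the form it leaves C3-B1 is 1.64 Å, at the transition state 2.01 Å. I check the boron end. The sum of the three oxygen-boron-oxygen angles at B1 is 325° in the form it leaves, 342° at the saddle point and 360° in the form it reaches. I follow the opening at palladium. The angle C3-Pd5-O6 is 69° in the form it leaves, 81° at the saddle and 92° in the form it reaches. I turn to the other bonds on Pd5. Pd5-O6 is 2.12 Å in the form it leaves and 2.15 Å in the transition state. Pd5-P2 reads 2.29 Å in the transition structure, against 2.23 Å in the form it leaves and 2.35 Å in the form it reaches. Pd5-C4 is 1.96 Å at all three points.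

I mark the limits of my view. Only this step of the coupling was computed, starting from the bound boronate. How high is the pass? Gas-phase electronic energy is meant, counted from the starting minimum. The path runs through a saddle point 11.8 kcal/mol above the start. The path began from one initial conformer. The end minus the start comes to -0.6 kcal/mol, and the two count as level. I note what stands behind these figures. The potential aims to copy ωB97M-V with def2-TZVPD.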